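A: Start with the reactant, `C[C:5]1(C)[C:9](=O)[O:3][C@@H:1]1c1ccoc1`. C5 carries two methyl groups, and C1 carries one hydrogen and a furan ring.

B: What stands between those two carbons?

A: Nothing: C5 and C1 are bonded directly. C5 is also bonded to C9, the carbonyl carbon, and C1 to O3, the ring oxygen of the ester group. O3 and C9 are bonded to each other as well, so the lactone ring has four atoms.

B: So four ring bonds. Where does the reaction take them?

A: The reaction as drawn is `C[C:5]1(C)[C:9](=O)[O:3][C@@H:1]1c1ccoc1>>C[C:5](C)=[CH:1]c1ccoc1.O=[C:9]=[O:3]`.

B: Then read the changes off it. Which ring bonds are gone on the right-hand side?

A: C5-C9 breaks and C1-O3 breaks. Those two bonds share no atom, and they lie opposite each other in the drawn ring.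

B: And the other two ring bonds?

A: C5-C1 rises to a double bond, and O3-C9 rises to a double bond. The two halves of the ring end up as separate molecules, the alkene `CC(C)=Cc1ccoc1` and `O=C=O`.

B: Where do the substituents end up?

A: C5 keeps both methyl groups, and C1 keeps its hydrogen and the furan ring. C9 departs with O3 and with its carbonyl oxygen.

B: Does the furan ring take part in the bond changes?

A: Its bonds are drawn alike on both sides, and none of them is among the four that change.

B: What of the stereocentre at C1?

A: C1 is a stereocentre in the lactone. In the alkene it has three neighbours, and the drawn product carries no stereocentre.

B: How high is the pass to those products?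

A: Each number in a solvent rests on single points at the gas-phase geometries, in electronic energy at B3LYP-D3(BJ)/def2-SVP, and is set against the gas phase; the barrier is counted from the minimum at the reactant end of the path; up to 0.5 kcal/mol counts as about the same. The calculation finds a barrier of 32.2 kcal/mol in the gas phase. In acetonitrile the conductor-like model lowers the barrier by 5.9 kcal/mol and SMD lowers it by 5.0 kcal/mol. In toluene the conductor-like model lowers the barrier by 3.0 kcal/mol and SMD lowers it by 2.3 kcal/mol. In the conductor-like model the barrier comes out 2.9 kcal/mol lower in acetonitrile than in toluene. The charges are IAO charges.

B: The labelled atoms are C1, C5, C9 and O3 of the lactone ring as drawn, and at them C5-C9 and C1-O3 break, and C5-C1 and O3-C9 each rise to a double bond.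

A: The labelled atoms bear 0.21 e more charge, whatever its sign, at the transition state than at the reactant end of the path. Take 100 steps computed alike whose labelled atoms bear over 0.10 e more charge, signs aside, at the transition state: acetonitrile in the conductor-like model lowers the barrier in 64 of them, leaves it about the same in 20 and raises it in 16; this step is among the 64 with the lower barrier; in SMD acetonitrile lowers this step's barrier.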